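Look at what sits on the reacting atoms in this reaction: `c1ccc(O[C:7]([CH:10]=[C:9]=[O:4])=[O:8])cc1.C[C:6](C(F)(F)F)=[O:2]>>C[C@:6]1(C(F)(F)F)[O:8][C:7](Oc2ccccc2)=[CH:10][C:9](=[O:4])[O:2]1`. The step drawn here, read from left to right, is a [4+2] cycloaddition of an alpha-oxoketene with a carbonyl compound to a 1,3-dioxin-4-one.

Take `[O:4]=[C:9]=[CH:10][C:7](=[O:8])Oc1ccccc1`. C10 bears one hydrogen and stands between two carbons. On one side is C9, the ketene carbon, with its double bonds to C10 and O4. On the other side is C7, the carbon of a phenyl ester, which holds the carbonyl oxygen O8 and the phenoxy group. And the partner, `C[C:6](=[O:2])C(F)(F)F`? It is a ketone: its carbonyl carbon C6 carries a methyl group and a trifluoromethyl group, and O2 is its oxygen.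

Which atoms of the ester take part? Four in a row: O8, C7, C10 and C9, with O8 and C9 as the ends of the chain. The ketone offers its carbonyl pair, C6 and O2. Two bonds form: O8-C6 joins the ester oxygen to the ketone carbon, and C9-O2 joins the ketene carbon to the ketone oxygen. What happens along the chain? C7-C10 rises to a double bond, while O8-C7 drops to a single bond and C10-C9 drops to a single bond. In the ketone, C6-O2 drops to a single bond. Does anything leave? No atom does, and both partners end up in one molecule.

What is new in `C[C@@:6]1(C(F)(F)F)[O:2][C:9](=[O:4])[CH:10]=[C:7](Oc2ccccc2)[O:8]1`? A six-membered ring of O8, C7, C10, C9, O2 and C6. C6 now bears two ring oxygens beside its methyl and trifluoromethyl groups and is a stereocentre. C7 bears the phenoxy group on the new double bond, and C9 is a carbonyl carbon with O4 and the ring oxygen O2.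

The geometries come from B3LYP-D3(BJ)/def2-SVP; the barriers, electronic energies in the gas phase, count from the complex of the two partners. Counted from the separated molecules this step's barrier at B3LYP/def2-SVP is 5.8 kcal/mol: the two first bind to a complex 4.5 kcal/mol below them, and it is from that complex that the climb to the saddle point starts; so the barriers here count from it. The depth of the complex is no sharp number here: in a double-zeta basis close partners borrow each other's basis functions, and that lowers both the complex and the transition state by a few kcal/mol against the separated molecules. This step's barrier reads 10.3 kcal/mol at B3LYP/def2-SVP and 8.4 kcal/mol at B3LYP-D3(BJ)/def2-SVP, a move by -1.9 kcal/mol. In its class, 248 steps computed alike, the same change comes to -0.7 kcal/mol in the median and to between -1.7 kcal/mol and +1.4 kcal/mol in eight of ten: this step lies under the lower end of that span. Add the class's median to a barrier at B3LYP/def2-SVP: in eight of ten or more of these steps the sum lay within 2.1 kcal/mol of the barrier at B3LYP-D3(BJ)/def2-SVP; on a next step of the class allow for as much. This step's own sum, 9.6 kcal/mol, misses its barrier at B3LYP-D3(BJ)/def2-SVP by 1.2 kcal/mol: within the allowance; that allowance is the span's longer side: a step can lie beyond the nearer end of the span and within the allowance; without the median added the miss is 1.9 kcal/mol; this step is itself among the 248 steps counted.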